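`CC(=O)N[c:3]1o[cH:2][cH:7][cH:4]1.NC(=O)[CH:9]=[CH2:1]`

Two new bonds have to be made: C3-C9 forms and C2-C1 forms. Nothing is broken outright. Within the furan `CC(=O)N[c:3]1o[cH:2][cH:7][cH:4]1`, C3-C4 drops to a single bond and C7-C2 drops to a single bond, while C4-C7 rises to a double bond. In the acrylamide `NC(=O)[CH:9]=[CH2:1]`, C9-C1 drops to a single bond. The outcome is the oxygen-bridged bicycle `CC(=O)N[C@:3]12O[C@H:2]([CH:7]=[CH:4]1)[CH2:1][C@H:9]2C(N)=O`.

What does the saddle point look like? The reacting atoms form a ring of six atoms, and the approach is exo, with the alkene partner s-cis.

How high is the barrier, and what has to be named before that question has one answer? A convention comes ahead of any energy: barriers are counted from the separated molecules; unless something else is named they are given in electronic energy, in the gas phase, at ωB97M-V/def2-TZVP//B3LYP-D3(BJ)/def2-SVP.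

What does the climb come to under that convention? The calculation finds a barrier of 12.3 kcal/mol in electronic energy above the separated molecules at ωB97M-V/def2-TZVP//B3LYP-D3(BJ)/def2-SVP in the gas phase.

From where else can the count start? The two partners form a complex ahead of the saddle point, and that complex is a zero of its own. Counted from there, the same saddle point has a barrier of 22.4 kcal/mol in electronic energy above the complex of the two partners at ωB97M-V/def2-TZVP//B3LYP-D3(BJ)/def2-SVP in the gas phase.

How far apart do the two zeros lie at the level of the geometries? Here counted from the complex of the two partners the barrier in electronic energy at B3LYP-D3(BJ)/def2-SVP in the gas phase is 13.3 kcal/mol higher than counted from the separated molecules. Keep basis-set superposition in mind: with a double-zeta basis, partners that sit close use each other's basis functions, so the complex and the saddle point both come out a few kcal/mol too low relative to the separated molecules.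

What do other levels make of the same geometries? Side by side, on the geometries optimised at B3LYP-D3(BJ)/def2-SVP, the saddle point's and those of the minima on both sides, the barrier in electronic energy above the separated molecules in the gas phase comes to 7.0 kcal/mol at B3LYP-D3(BJ)/def2-SVP, 7.9 kcal/mol at M06-2X/6-31G(d), 7.3 kcal/mol at PBE0-D3(BJ)/def2-TZVP, 12.4 kcal/mol at ωB97X-D/6-311+G(d,p) and 12.3 kcal/mol at ωB97M-V/def2-TZVP.

How does each stand against the level of the geometries? For one of them, in electronic energy in the gas phase, the change from B3LYP-D3(BJ)/def2-SVP to M06-2X/6-31G(d)//B3LYP-D3(BJ)/def2-SVP moves the barrier, counted from the separated molecules, by 0.9 kcal/mol, which counts as about the same. Likewise, in electronic energy in the gas phase, the change from B3LYP-D3(BJ)/def2-SVP to PBE0-D3(BJ)/def2-TZVP//B3LYP-D3(BJ)/def2-SVP moves the barrier, counted from the separated molecules, by 0.2 kcal/mol, which counts as about the same. For a further functional, in electronic energy in the gas phase, the change from B3LYP-D3(BJ)/def2-SVP to ωB97X-D/6-311+G(d,p)//B3LYP-D3(BJ)/def2-SVP raises the barrier, counted from the separated molecules, by 5.4 kcal/mol.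

What does a surrounding medium do to the number? For toluene, going from the gas phase to a conductor-like polarizable continuum model of toluene at B3LYP-D3(BJ)/def2-SVP, in electronic energy, raises the barrier, counted from the separated molecules, by 2.4 kcal/mol. In the other description of that solvent, going from the gas phase to the SMD (solvation model based on density) continuum model of toluene at B3LYP-D3(BJ)/def2-SVP, in electronic energy, raises the barrier, counted from the separated molecules, by 1.8 kcal/mol.

And acetonitrile? In the computed energies, going from the gas phase to a conductor-like polarizable continuum model of acetonitrile at B3LYP-D3(BJ)/def2-SVP, in electronic energy, raises the barrier, counted from the separated molecules, by 4.5 kcal/mol. With the second model, going from the gas phase to the SMD (solvation model based on density) continuum model of acetonitrile at B3LYP-D3(BJ)/def2-SVP, in electronic energy, raises the barrier, counted from the separated molecules, by 3.7 kcal/mol.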